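In `CS[C:8]([O:3][CH2:1][C:6](C(C)=O)=[CH2:2])=[S:9]>>CS[C:8](=[O:3])[S:9][CH2:2][C:6](C(C)=O)=[CH2:1]`, the reactant's C8 carries a methylthio group, a double bond to S9 and a single bond to O3. The step drawn here, read from left to right, is a concerted [3,3] rearrangement of an O-allylic thiono compound to the S-allylic thiolo compound. S9 bears nothing beyond its double bond to C8, whereas O3 links C8 to the methylene carbon C1. C1 is bonded to C6, and C6 carries an acetyl group and a double bond to the terminal methylene carbon C2. The acetyl group therefore stands on the carbon between the two allylic ends, C1 and C2, and neither end carries a substituent other than hydrogen beyond the bonds named. S9-C2 forms and O3-C1 breaks. At the saddle point, the reacting atoms form a ring of six atoms, in a boat. C8-O3 rises to a double bond and S9-C8 drops to a single bond, giving a carbonyl group at C8. C1-C6 rises to a double bond and C6-C2 drops to a single bond, and C1 is now the terminal methylene carbon, while C2 bears S9. On geometries from B3LYP-D3(BJ)/def2-SVP throughout: electronic energies in the gas phase, with barriers from the reactant at its lowest located minimum. 22.4 kcal/mol at B3LYP-D3(BJ)/def2-SVP, 20.9 kcal/mol at B3LYP-D3(BJ)/def2-TZVP: this step's barrier moves by -1.5 kcal/mol between the two. The 201 steps of its class computed alike show -1.4 kcal/mol in the median for that change, eight of ten between -2.1 kcal/mol and -0.8 kcal/mol: this step lies inside that span. For a next step of this class computed alike, add the class's median to its barrier at B3LYP-D3(BJ)/def2-SVP and allow 0.7 kcal/mol either way for the barrier at B3LYP-D3(BJ)/def2-TZVP: eight of ten or more of the counted steps lay inside. Taken as it is, this step's barrier at B3LYP-D3(BJ)/def2-SVP misses the one at B3LYP-D3(BJ)/def2-TZVP by 1.5 kcal/mol; once the median is added the distance is 0.1 kcal/mol (the sum: 21.0 kcal/mol): within the allowance. This step is itself among the 201 steps counted.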